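Reactant end of the path, structure only for now: `O=[N+]([O-])c1ccc([C:1](=[O:2])[CH2:4][SiH3:8])cc1`. Reading it off: a six-membered benzene ring with a nitro group on one carbon, the nitrogen formally plus and one of its oxygens formally minus. The ring carbon opposite carries the carbonyl carbon C1. C1 has a double bond to O2 and a single bond to the methylene carbon C4. C4 carries the silicon, Si8, whose other three neighbours are hydrogens. O2 has C1 as its sole neighbour.

The whole change as drawn: `O=[N+]([O-])c1ccc([C:1](=[O:2])[CH2:4][SiH3:8])cc1>>O=[N+]([O-])c1ccc([C:1]([O:2][SiH3:8])=[CH2:4])cc1`. As drawn, from left to right, this step is a 1,3-shift of a silyl group from carbon to oxygen.

Reading the two sides against each other: Si8-O2 forms and Si8-C4 breaks. C1-O2 drops to a single bond and C4-C1 rises to a double bond. On the right the silyl group hangs on O2, and C4 is a methylene end on C1. So silicon trades one partner for another. Counting what stays: the three hydrogens remain on Si8, C4 keeps its two hydrogens, and C1 remains attached to the ring, with the nitro group as drawn on both sides.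

Two things to chase along the path: the height of the climb and the place of the transition state. Conventions for these notes: what follows is electronic energy at B3LYP-D3(BJ)/def2-SVP in the gas phase, with each barrier counted from the minimum at the reactant end of the path, wherever nothing else is named. Bond orders are Wiberg bond orders in the IAO basis.

The atoms to watch are Si8, O2 and C4, through the bonds Si8-O2 and Si8-C4. Once 1% of the stretch of the path in which the bonds change lies behind, the electronic energy at B3LYP-D3(BJ)/def2-SVP in the gas phase has come to 7.7 kcal/mol above the minimum at the reactant end of the path; Si8-O2 measures 2.54 Å (bond order 0.07), Si8-C4 measures 1.93 Å (0.86).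

Where along the stretch does Si8-O2 reach the middle of its change? Si8-O2 has made half of its change by 58% of the stretch of the path in which the bonds change. And Si8-C4? Si8-C4 has made half of its change by 59% of that stretch.

Where does the transition state lie? The transition state lies at 61% of that stretch. The two forming and breaking bonds have made 55% of their change in bond order at the transition state, on average: by that measure (under 40% early, over 60% late) it is central; where it lies on the way, in per cent of the stretch, is another measure. Along the path the bonds change in one stage.

How high is the top of the path? The climb comes out as a 31.0 kcal/mol barrier in electronic energy above the minimum at the reactant end of the path at B3LYP-D3(BJ)/def2-SVP in the gas phase. Beside it stands a 27.1 kcal/mol barrier in electronic energy above the minimum at the reactant end of the path at ωB97M-V/def2-TZVP//B3LYP-D3(BJ)/def2-SVP in the gas phase.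

Past the transition state, the atoms to check are again Si8, O2 and C4. Once 97% of the stretch of the path in which the bonds change lies behind, the electronic energy at B3LYP-D3(BJ)/def2-SVP in the gas phase has come to 10.8 kcal/mol above the minimum at the reactant end of the path; Si8-O2 measures 1.75 Å (bond order 0.72), Si8-C4 measures 2.64 Å (0.05).

From the point at 97% of that stretch the energy has 17.0 kcal/mol yet to fall to the minimum at the product end of the path. The step comes with a reaction energy of -6.2 kcal/mol in electronic energy between the minima at the two ends of the path at B3LYP-D3(BJ)/def2-SVP in the gas phase.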